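A forecaster working from the drawn structures alone sees the step `C=C[N:7]=[N+:9]=[N-:5].CCC(=O)/[CH:6]=[CH:4]/C>>C=C[N:7]1[N:9]=[N:5][C@H:4](C)[C@H:6]1C(=O)CC` and sees no number of the calculation. The step drawn here, read from left to right, is a 1,3-dipolar cycloaddition of an azide to an alkene. Partner A is `C=C[N:7]=[N+:9]=[N-:5]`, which bears N5, N7 and N9, and partner B is `C/[CH:4]=[CH:6]/C(=O)CC`, which bears C4 and C6. Partner A ends in a chain of three nitrogens, N7, N9 and N5, with a vinyl group on N7. Partner B has the double bond C6-C4, with a methyl group on C4 and a carbonyl group bearing an ethyl group on C6. Two bonds form, N7-C6 and N5-C4, and a five-membered ring closes through N9. C6-C4 drops to a single bond, and N7-N9 drops to a single bond as well. The vinyl group stands unchanged on N7 in the product.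

From the structures the forecaster mistook the terminal nitrogen N5 for the nucleophilic end of the chain, which in an azide is the substituted nitrogen N7, and so expected N5 to attack C4, the carbon beta to the carbonyl group. The forecaster thought the carbonyl group would lower the acceptor orbital of the alkene. The forecaster reasoned that this pairing of ends would make the step feasible. The forecaster expected the electronic interaction to be concentrated on N5-C4, and it expected N7-C6 to be the longer of the two forming bonds. The methyl group on C4 should slow the attack slightly and push the barrier up. The transition state was expected to be central on the path.

In the calculation the saddle point has a single imaginary frequency of 366i cm-1, and along the path the bonds change in one stage. The reacting atoms form a ring of five atoms there, and the carbonyl group of partner B is s-trans to the reacting double bond C6-C4. The optimised structure has N7-C6 at 2.16 Å at the transition state. The forecast of 2.38 Å for N7-C6 is 0.22 Å longer than the calculated value. On the side of the methyl-bearing carbon stands N5-C4 at 2.07 Å. The forecast of 2.18 Å for N5-C4 is 0.11 Å longer than the calculated value and counts as a hit. The path ends with N7-C6 at 1.46 Å at the product end of the path and N5-C4 at 1.49 Å.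

How far have the bonds come at the saddle point? By bond order is meant the Wiberg bond order in the IAO basis, by charge the IAO charge, at B3LYP-D3(BJ)/def2-SVP. The two forming bonds show N7-C6 with a bond order of 0.31 at the transition state and N5-C4 with a bond order of 0.40. Within the two partners stand N7-N9 with a bond order of 1.39, C6-C4 with a bond order of 1.45 and N9-N5 with a bond order of 2.07. N7-C6 stands at 32% of its change in bond order, and N5-C4 stands at 41% of its change in bond order. The two forming bonds have made 36% of their change in bond order on average, with a synchronicity of 0.87 at the transition state. The blind forecast that the transition state would be central does not hold: the transition state is early.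

Between the partners, partner A has taken up 0.05 e of charge at the transition state, and partner B has given up 0.05 e of charge at the transition state. On the frontier orbitals, the gap from the HOMO of partner B to the LUMO of partner A at B3LYP-D3(BJ)/def2-SVP, 5.6 eV, is larger than the gap from the HOMO of partner A to the LUMO of partner B at B3LYP-D3(BJ)/def2-SVP, 5.2 eV.

The energies remain. Energies are given in electronic energy at PBE0-D3(BJ)/def2-TZVP//B3LYP-D3(BJ)/def2-SVP in the gas phase, unless something else is named, and a barrier is counted from the separated molecules. For the deformation of the partners, the electronic distortion energy of partner B at B3LYP-D3(BJ)/def2-SVP in the gas phase, 8.6 kcal/mol, is smaller than that of partner A, 23.8 kcal/mol. Set against this stands an electronic interaction energy of -19.5 kcal/mol between the two distorted partners at the transition state at B3LYP-D3(BJ)/def2-SVP in the gas phase. The 23.8 kcal/mol of electronic energy to distort partner A, the 8.6 kcal/mol of electronic energy to distort partner B and the electronic interaction energy of -19.5 kcal/mol between them add up to the barrier of 12.9 kcal/mol in electronic energy above the separated molecules at B3LYP-D3(BJ)/def2-SVP in the gas phase. The step as a whole carries a reaction energy of -32.1 kcal/mol in electronic energy between the separate, relaxed molecules of the two sides at PBE0-D3(BJ)/def2-TZVP//B3LYP-D3(BJ)/def2-SVP in the gas phase. To reach the saddle point the two molecules have to pass a barrier in electronic energy above the separated molecules at PBE0-D3(BJ)/def2-TZVP//B3LYP-D3(BJ)/def2-SVP in the gas phase that comes to 15.9 kcal/mol. The blind forecast of 21.0 kcal/mol for the barrier in electronic energy above the separated molecules at PBE0-D3(BJ)/def2-TZVP//B3LYP-D3(BJ)/def2-SVP in the gas phase lies 5.1 kcal/mol over the calculated value.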